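`CC[C@H]1[C@H](C=O)[C@@H:4]2[CH:5]=[N:9][C@@:3]1(C)[N:7]=[N:6]2`

Two bonds have to break, C3-N7 and N6-C4. They are what holds the N7-N6 unit, a nitrogen-nitrogen double bond, as a bridge in the bicyclic reactant `CC[C@H]1[C@H](C=O)[C@@H:4]2[CH:5]=[N:9][C@@:3]1(C)[N:7]=[N:6]2`. Once both are gone, N6 and N7 leave as `N#N`.

What becomes of the remaining atoms? C3-N9 rises to a double bond, C4-C5 rises to a double bond, and C5-N9 drops to a single bond. The ring that remains in `CC[C@@H]1[C:3](C)=[N:9][CH:5]=[CH:4][C@H]1C=O` has six atoms: C3, N9, C5, C4 and the two carbons that bear the formyl and ethyl groups.

The saddle point and the minima on both sides were optimised at B3LYP-D3(BJ)/def2-SVP, and every other level here is a single point on those geometries. How high is the barrier on that footing, and how far does the number differ from level to level? Barriers are counted from the reactant at its lowest located minimum; unless something else is named they are given in electronic energy, in the gas phase, at B3LYP-D3(BJ)/def2-SVP.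

What does each other level do to that barrier? Set against B3LYP-D3(BJ)/def2-SVP, B3LYP/6-31G(d)//B3LYP-D3(BJ)/def2-SVP moves the barrier, counted from the reactant at its lowest located minimum, by 0.4 kcal/mol, which counts as about the same, both in electronic energy in the gas phase. The next level carries another functional and another basis set. Set against B3LYP-D3(BJ)/def2-SVP, M06-2X/def2-TZVP//B3LYP-D3(BJ)/def2-SVP raises the barrier, counted from the reactant at its lowest located minimum, by 2.7 kcal/mol, both in electronic energy in the gas phase. The remaining level carries another functional again and shares its basis set with the one before. Set against B3LYP-D3(BJ)/def2-SVP, PBE0-D3(BJ)/def2-TZVP//B3LYP-D3(BJ)/def2-SVP raises the barrier, counted from the reactant at its lowest located minimum, by 2.8 kcal/mol, both in electronic energy in the gas phase.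

With the shifts settled, the barriers themselves remain, in the same order of levels, opening with the geometry's own. The barrier in electronic energy above the reactant at its lowest located minimum in the gas phase, always with the saddle point and the minima on both sides as optimised at B3LYP-D3(BJ)/def2-SVP, comes to 6.6 kcal/mol at B3LYP-D3(BJ)/def2-SVP, 6.3 kcal/mol at B3LYP/6-31G(d), 9.3 kcal/mol at M06-2X/def2-TZVP and 9.5 kcal/mol at PBE0-D3(BJ)/def2-TZVP.

What is the energy of the whole step, from the reactant to the separated ring and nitrogen molecule? The calculation starts from a reaction energy of -32.9 kcal/mol in electronic energy between the separate, relaxed molecules of the two sides at B3LYP-D3(BJ)/def2-SVP in the gas phase. Next stands a reaction energy of -36.9 kcal/mol in electronic energy between the separate, relaxed molecules of the two sides at B3LYP/6-31G(d)//B3LYP-D3(BJ)/def2-SVP in the gas phase. Then comes a reaction energy of -37.4 kcal/mol in electronic energy between the separate, relaxed molecules of the two sides at M06-2X/def2-TZVP//B3LYP-D3(BJ)/def2-SVP in the gas phase. The series ends with a reaction energy of -29.1 kcal/mol in electronic energy between the separate, relaxed molecules of the two sides at PBE0-D3(BJ)/def2-TZVP//B3LYP-D3(BJ)/def2-SVP in the gas phase.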